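The bonds to be made and broken can be read off the reaction as drawn, `Clc1ccc([CH:3]=[N+:6]=[N-:2])cc1.C/[CH:8]=[CH:7]/C=O>>C[C@@H:8]1[C@H:3](c2ccc(Cl)cc2)[N:6]=[N:2][C@H:7]1C=O`. C3-C8 forms between the diazo carbon, which bears the chlorophenyl ring, and C8, which bears the methyl group. N2-C7 forms between the terminal nitrogen and C7, which bears the aldehyde group. No bond is lost outright in the drawing: C3-N6 drops to a single bond, and C8-C7 drops to a single bond. The middle nitrogen N6 stays bonded to C3 and to N2, and in the product N6 and N2 are joined by a double bond inside a five-membered ring of C3, N6, N2, C7 and C8. As drawn, from left to right, this step is a 1,3-dipolar cycloaddition of a diazo compound to an alkene.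

The saddle point of this step was located at B3LYP-D3(BJ)/def2-SVP in gas phase, and the minima on both sides were optimised at that level too; each other level named below is a single point on those geometries. At the saddle point the reacting atoms form a ring of five atoms, and the arrangement is s-cis: the oxygen of the carbonyl group on C7 lies on the same side of its bond to C7 as the double bond C8-C7. What remains open is numerical. How high is the barrier to this saddle point, how large is the reaction energy, and how far do these numbers differ from one level to another? Here the level is B3LYP-D3(BJ)/def2-SVP in the gas phase, energies are told in electronic energy and a barrier is measured from the separated molecules, save where something else is named.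

The level of the geometry itself gives an 8.1 kcal/mol barrier at B3LYP-D3(BJ)/def2-SVP in the gas phase, in electronic energy, above the separated molecules. Keeping that functional and taking another basis set, single points on those geometries return a 6.8 kcal/mol barrier at B3LYP-D3(BJ)/6-31G(d)//B3LYP-D3(BJ)/def2-SVP in the gas phase, in electronic energy, above the separated molecules. Keeping the original basis set and taking another functional, single points on those geometries return a 10.8 kcal/mol barrier at ωB97X-D/def2-SVP//B3LYP-D3(BJ)/def2-SVP in the gas phase, in electronic energy, above the separated molecules.

Now the reaction energies, for the same levels in the same order. For the closure of the ring, the calculation gives a -22.7 kcal/mol reaction energy at B3LYP-D3(BJ)/def2-SVP in the gas phase, in electronic energy, between the separate, relaxed molecules of the two sides. With the other basis set, single points on those geometries deliver a -26.1 kcal/mol reaction energy at B3LYP-D3(BJ)/6-31G(d)//B3LYP-D3(BJ)/def2-SVP in the gas phase, in electronic energy, between the separate, relaxed molecules of the two sides. With the other functional, single points on those geometries deliver a -31.4 kcal/mol reaction energy at ωB97X-D/def2-SVP//B3LYP-D3(BJ)/def2-SVP in the gas phase, in electronic energy, between the separate, relaxed molecules of the two sides.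

The shifts of the barrier come next, again in the same order of levels. With B3LYP-D3(BJ)/def2-SVP as the reference, B3LYP-D3(BJ)/6-31G(d)//B3LYP-D3(BJ)/def2-SVP gives a barrier, counted from the separated molecules, that is 1.3 kcal/mol lower, in electronic energy in the gas phase. For the change of functional, with B3LYP-D3(BJ)/def2-SVP as the reference, ωB97X-D/def2-SVP//B3LYP-D3(BJ)/def2-SVP gives a barrier, counted from the separated molecules, that is 2.7 kcal/mol higher, in electronic energy in the gas phase.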